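`CCOC(=O)[C:5]([CH-:8][N+:10](C)=[CH2:4])=[C:3](C)[CH3:9]`

Student: What do people mean by "the barrier" of this step, when several numbers can be quoted for one saddle point?

Tutor: Begin with the bonds: H9-C4 has to form and H9-C9 has to break, in `CCOC(=O)[C:5]([CH-:8][N+:10](C)=[CH2:4])=[C:3](C)[CH3:9]>>CCOC(=O)/[C:5](=[CH:8]/[N:10](C)[CH3:4])[C:3](C)=[CH2:9]`. The step drawn here, read from left to right, is a [1,6] shift of hydrogen from a methyl group, cis to the dipole on the far carbon of the vinyl group, to the methylene end of a vinyl azomethine ylide, giving an N-methyl-1-aminodiene.

Read the drawing around those atoms. H9 starts on the methyl carbon C9, which is attached to C3, and it ends on C4, the methylene carbon attached to the positively charged N10. The drawn skeleton rearranges in the same step: C9-C3 rises to a double bond, C5-C8 rises to a double bond, C3-C5 drops to a single bond and N10-C4 drops to a single bond. The ester group stays on C5, and the formal charges on C8 and N10 are gone in the product.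

Now the open questions. How high does the saddle point stand above the reactant? Does that figure stay put when the kind of energy changes? What do other levels give on the same geometries? What does a continuum solvent do to it?

The setting, unless another is named: electronic energy, ωB97M-V/def2-TZVP//B3LYP-D3(BJ)/def2-SVP, the gas phase, with a barrier measured from the reactant at its lowest located minimum. The starting figure is a barrier of 4.7 kcal/mol at ωB97M-V/def2-TZVP//B3LYP-D3(BJ)/def2-SVP in the gas phase, in electronic energy, above the reactant at its lowest located minimum.

Now walk along the kinds of energy. First comes a barrier of 3.2 kcal/mol at ωB97M-V/def2-TZVP//B3LYP-D3(BJ)/def2-SVP in the gas phase, in electronic energy with zero-point energy, above the reactant at its lowest located minimum. Enthalpy gives a barrier of 2.6 kcal/mol at ωB97M-V/def2-TZVP//B3LYP-D3(BJ)/def2-SVP in the gas phase, in enthalpy, above the reactant at its lowest located minimum.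

The free energy of activation is the difference in Gibbs free energy between the saddle point and the starting minimum, at a chosen temperature and standard state.

The calculation places it as a barrier of 4.1 kcal/mol at ωB97M-V/def2-TZVP//B3LYP-D3(BJ)/def2-SVP in the gas phase, in free energy (harmonic, 1 atm), above the reactant at its lowest located minimum. The other standard state gives a barrier of 4.1 kcal/mol at ωB97M-V/def2-TZVP//B3LYP-D3(BJ)/def2-SVP in the gas phase, in free energy (harmonic, 1 M), above the reactant at its lowest located minimum. A separate treatment of the low modes gives a barrier of 3.9 kcal/mol at ωB97M-V/def2-TZVP//B3LYP-D3(BJ)/def2-SVP in the gas phase, in free energy (low modes after Grimme, 1 atm), above the reactant at its lowest located minimum. With both changes in place, we have a barrier of 3.9 kcal/mol at ωB97M-V/def2-TZVP//B3LYP-D3(BJ)/def2-SVP in the gas phase, in free energy (low modes after Grimme, 1 M), above the reactant at its lowest located minimum.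

The same walk can be made at the level of the geometries. At B3LYP-D3(BJ)/def2-SVP in the gas phase, electronic energy with zero-point energy in place of electronic energy lowers the barrier, counted from the reactant at its lowest located minimum, by 1.5 kcal/mol. At B3LYP-D3(BJ)/def2-SVP in the gas phase, enthalpy in place of electronic energy lowers the barrier, counted from the reactant at its lowest located minimum, by 2.1 kcal/mol. At B3LYP-D3(BJ)/def2-SVP in the gas phase, free energy (harmonic, 1 atm) in place of electronic energy moves the barrier, counted from the reactant at its lowest located minimum, by 0.6 kcal/mol: the two values count as about the same.

Next, keep the structures and change the method. On the geometries optimised at B3LYP-D3(BJ)/def2-SVP, the saddle point's and those of the minima on both sides, the barrier in electronic energy above the reactant at its lowest located minimum in the gas phase comes to 2.1 kcal/mol at B3LYP-D3(BJ)/def2-SVP, 3.8 kcal/mol at B3LYP-D3(BJ)/def2-TZVP, 2.8 kcal/mol at M06-2X/6-31G(d) and 4.7 kcal/mol at ωB97M-V/def2-TZVP. Level by level, with B3LYP-D3(BJ)/def2-SVP as the reference, B3LYP-D3(BJ)/def2-TZVP//B3LYP-D3(BJ)/def2-SVP gives a barrier, counted from the reactant at its lowest located minimum, that is 1.7 kcal/mol higher, in electronic energy in the gas phase. In the same way, with B3LYP-D3(BJ)/def2-SVP as the reference, M06-2X/6-31G(d)//B3LYP-D3(BJ)/def2-SVP moves the barrier, counted from the reactant at its lowest located minimum, by no more than 0.7 kcal/mol, in electronic energy in the gas phase: the two values count as about the same.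

Two solvents, each in two continuum models, complete the set. At B3LYP-D3(BJ)/def2-SVP, in electronic energy, a conductor-like polarizable continuum model of acetonitrile in place of the gas phase moves the barrier, counted from the reactant at its lowest located minimum, by 0.0 kcal/mol: the two values count as about the same. At B3LYP-D3(BJ)/def2-SVP, in electronic energy, the SMD (solvation model based on density) continuum model of acetonitrile in place of the gas phase moves the barrier, counted from the reactant at its lowest located minimum, by 0.0 kcal/mol: the two values count as about the same. At B3LYP-D3(BJ)/def2-SVP, in electronic energy, a conductor-like polarizable continuum model of toluene in place of the gas phase moves the barrier, counted from the reactant at its lowest located minimum, by 0.0 kcal/mol: the two values count as about the same. At B3LYP-D3(BJ)/def2-SVP, in electronic energy, the SMD (solvation model based on density) continuum model of toluene in place of the gas phase moves the barrier, counted from the reactant at its lowest located minimum, by 0.1 kcal/mol: the two values count as about the same.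

Where does the step lead? The step shows a -31.1 kcal/mol reaction energy at ωB97M-V/def2-TZVP//B3LYP-D3(BJ)/def2-SVP in the gas phase, in electronic energy, between the minima at the two ends of the path. The geometry's level shows a -27.2 kcal/mol reaction energy at B3LYP-D3(BJ)/def2-SVP in the gas phase, in electronic energy, between the minima at the two ends of the path.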